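Groups on the reacting atoms first, as drawn in `C1COC(C2(C3OCCO3)C[C:1](=[O+:9][O-:5])C2)O1>>C1COC(C2(C3OCCO3)C[C:1]3(C2)[O:5][O:9]3)O1`: C1 has two ring methylene groups as neighbours and a double bond to O9, and O5 sits on O9 as the terminal oxygen.

The step drawn here, read from left to right, is a closure of a carbonyl oxide to a dioxirane.

The reactant is a cyclobutane with the carbonyl oxide unit on C1. C1 has three bonded neighbours, the two methylene carbons and O9, and carries no hydrogen. O9 bears the formal plus charge and O5 the formal minus charge. The ring carbon opposite C1 is quaternary and carries two dioxolane groups, each a five-membered ring with two oxygens, each bound through the carbon between those two oxygens.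

One bond forms in this step: C1-O5. It closes a three-membered ring of C1, O5 and O9. C1-O9 drops to a single bond. The product is `C1COC(C2(C3OCCO3)C[C:1]3(C2)[O:5][O:9]3)O1`. Neither oxygen carries a formal charge in it, and C1, now bound to both oxygens and to the two methylene carbons, is the spiro centre shared by the dioxirane and the cyclobutane.

In the steps of this class one molecule passes through the saddle point; either barrier is a height above the reactant at its lowest located minimum; energies, harmonic frequencies and geometries are from B3LYP-D3(BJ)/def2-SVP, gas phase. At absolute zero the vibrations still hold energy, the zero-point energy; its change up to the saddle point corrects the electronic barrier. This step has an electronic barrier of 20.4 kcal/mol; with zero-point energy it stands at 19.1 kcal/mol: a correction of -1.3 kcal/mol. 32 of this class's steps give a median correction of -0.9 kcal/mol; their middle four fifths span -1.4 kcal/mol to -0.7 kcal/mol; the step told here lies inside that range. An estimate for a further step of the class: its electronic barrier with 0.9 kcal/mol taken off, give or take 0.5 kcal/mol; at least four counted steps in five bear that out. Here: 20.4 kcal/mol less 0.9 kcal/mol leaves 19.5 kcal/mol, against 19.1 kcal/mol computed: 0.4 kcal/mol apart, inside the margin.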